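Methyl member: `C[N:7]=[N+:5]=[N-:3].CS(=O)(=O)[C:8](C)=[CH2:2]>>CS(=O)(=O)[C@:8]1(C)[N:3]=[N:5][N:7](C)[CH2:2]1`

Vinyl member: `C=C[N:7]=[N+:5]=[N-:3].CS(=O)(=O)[C:8](C)=[CH2:2]>>C=C[N:7]1[N:5]=[N:3][C@@:8](C)(S(C)(=O)=O)[CH2:2]1`

Taken from left to right as drawn, each of the two reactions is a 1,3-dipolar cycloaddition of an azide to an alkene.

Same in both: the alkene partner on the left-hand side, whose C8 carries a methyl group and a methylsulfonyl group and whose C2 is the methylene end, and an azide chain of three nitrogens, N7, N5 and N3. Each right-hand side is a single molecule with a ring of five atoms: N7, N5, N3, C8 and C2. Going round the ring, N7 is bonded to N5 and C2, and C8 is bonded to C2 and N3. Two bonds form, N7-C2 and N3-C8, and the left-hand side has neither of them. N7-N5 drops to a single bond, and C2-C8 drops to a single bond. Both pairs of atoms stay bonded, so the drawing has no bond that is gone outright. The one group that differs is the substituent on N7: a methyl group in the methyl member, a vinyl group in the vinyl member. On the left-hand side it stands on the chain end opposite N3. On the right-hand side it stands on the ring atom N7, which also carries the new bond to C2. In both members, then, the group is directly on an atom whose bonds change.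

Reaction energies are ranked with their signs, the more negative being the lower, and not ranked at 1.0 kcal/mol or less apart; one definition serves both members: right-hand side less left-hand side, taken between the separate, relaxed molecules of the two sides; neither the kind of energy nor the medium changes: each number is an electronic reaction energy in the gas phase; at neither level is a structure relaxed again: reactants and products stand as optimised at B3LYP-D3(BJ)/def2-SVP.

At M06-2X/def2-TZVP, -30.0 kcal/mol is computed as the reaction energy of the methyl member, -31.7 kcal/mol as that of the vinyl member; the difference comes to 1.7 kcal/mol, and the lower value belongs to the vinyl member.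

At ωB97M-V/def2-TZVP the reaction energy of the methyl member is -33.2 kcal/mol and that of the vinyl member -34.7 kcal/mol; the vinyl member's reaction energy is the lower of the two, by 1.5 kcal/mol.

The vinyl member's reaction energy less the methyl member's equals the energy of an exchange on paper, in which the vinyl member's reaction runs forwards and the methyl member's backwards.

Between M06-2X/def2-TZVP and ωB97M-V/def2-TZVP the shifts in reaction energy are -3.2 kcal/mol for the methyl member, -3.0 kcal/mol for the vinyl member; that takes the difference from -1.7 kcal/mol to -1.5 kcal/mol: a change of 0.2 kcal/mol.

From 758 reactions of this class 837 pairs were formed and counted: a pair's difference changes by a median of 0.2 kcal/mol, against 3.3 kcal/mol for a reaction energy alone, both as sizes; in eight pairs out of ten the change is 0.4 kcal/mol or less; for the 538 pairs that can be ranked at M06-2X/def2-TZVP, the ranking at ωB97M-V/def2-TZVP is the same in 514, reversed in none and too close to call in 24; this pair was itself counted for the class.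

For a pair of the class that was not counted, no correction is applied: the difference at M06-2X/def2-TZVP is taken over at ωB97M-V/def2-TZVP, and eight times out of ten that misses by 0.4 kcal/mol or less; the lower member stays the lower in 514 of 538 pairs that can be ranked; for a single reaction energy the median shift is 3.3 kcal/mol: at least twice a difference's 0.2 kcal/mol; the 0.4 kcal/mol reflects how the differences scatter, not how accurate either level is.

This pair: a change of 0.2 kcal/mol in the difference, within the 0.4 kcal/mol that covers eight pairs in ten; the ranking is the same both times: the vinyl member lies lower at M06-2X/def2-TZVP and at ωB97M-V/def2-TZVP.

How often such an estimate holds was counted on some computed cases of the class; for further cases it may hold less often.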